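A: Start from the drawing, `C=[C:1]1O[C:5](C)=[C:4](C)[C:8]1=[O:7]>>C=[C:1]1O[C@@:5]1(C)[C:4](C)=[C:8]=[O:7]`. The reactant `C=[C:1]1O[C:5](C)=[C:4](C)[C:8]1=[O:7]` is a five-membered ring made of C1, the ring oxygen, C5, C4 and C8. C1 carries a methylene group outside the ring, C8 carries O7, and C5 and C4 carry a methyl group apiece. In the product `C=[C:1]1O[C@@:5]1(C)[C:4](C)=[C:8]=[O:7]` one new bond, C1-C5, forms. One bond, C8-C1, breaks. Which other reactions change the same bonds?

B: Let me read the product to its end. With C1-C5 closed, C1, the oxygen and C5 make a three-membered ring. C8 has left C1 and now hangs on C4 alone, outside that ring. C5-C4 drops to a single bond, and C8-C4 rises to a double bond. So the product is a ketene attached to a small ring. Now, by what is the group of relatives defined?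

A: The calculations say it themselves.

The members of the class share this much: C1-C5 forms, C8-C1 breaks, and C8-C4 and C8-O7 and C5-C4 change their bond order, from one reactant molecule, in the RGD1 data set, computed anew at B3LYP-D3(BJ)/def2-SVP. Nothing else is shared by rule. The numbers of the class are counted over 55 of the reactions of this class from the RGD1 data set that we have computed anew, each with a path of our own that joins its two ends.

B: Before we lean on such a group, how close does its own estimate come to a member that has been set aside?

A: First the convention: what follows is electronic energy at ωB97M-V/def2-TZVP on geometries from B3LYP-D3(BJ)/def2-SVP in the gas phase wherever nothing else is named, with each barrier counted from the minimum at the reactant end of the path. Tested that way, the group shows a mean absolute error of 13.1 kcal/mol for the card's own estimate of the barrier in electronic energy (the median of the other members), each member left out in turn. As a count, for 7% of the members the left-out estimate lies within two kcal/mol of the calculated barrier.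

B: Then where does the anchor lie, and where is the bottom edge of the spread?

A: The anchor is a median barrier of the class of 66.0 kcal/mol in electronic energy above the minimum at the reactant end of the path. Near that edge stands a 10th-percentile barrier of the class of 47.8 kcal/mol. For the energy change from end to end, the group has a median reaction energy of the class of 6.2 kcal/mol in electronic energy.

B: And what does the card say for our furanone?

A: Here the class card's estimate of 65.7 kcal/mol for the barrier in electronic energy above the minimum at the reactant end of the path at ωB97M-V/def2-TZVP//B3LYP-D3(BJ)/def2-SVP in the gas phase, made without this reaction, came out 20.7 kcal/mol too low.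

B: So what did the path itself give?

A: The climb comes out as a barrier of 86.4 kcal/mol in electronic energy above the minimum at the reactant end of the path at ωB97M-V/def2-TZVP//B3LYP-D3(BJ)/def2-SVP in the gas phase. At the far end, the ketene stands at a reaction energy of 44.8 kcal/mol in electronic energy between the minima at the two ends of the path at ωB97M-V/def2-TZVP//B3LYP-D3(BJ)/def2-SVP in the gas phase.

B: Now the geometry. Four of the five labelled atoms, C1, C5, C4 and C8, form a ring at the transition state, and O7 stands outside it. How long is the new bond at the saddle points of the group?

A: The spread runs from a 10th-percentile C1-C5 length of 1.73 Å at the transition states of the class to a 90th-percentile C1-C5 length of 2.38 Å.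

B: What did the card give for the two bonds of this reaction?

A: For the closing bond, the class card's estimate of 1.98 Å for C1-C5 at the transition state, made without this reaction, came out 0.30 Å too long. For the opening bond, the class card's estimate of 1.96 Å for C8-C1 at the transition state, made without this reaction, came out 0.02 Å too long.

B: And where along the path does the saddle point stand?

A: By the calculation, the saddle point is central, and C1-C5 at the transition state, 1.68 Å, is shorter than C8-C1, 1.94 Å.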